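Two new bonds have to be made in `C=C[N:6]=[N+:2]=[N-:4].COC(OC)/[CH:8]=[CH:3]/C>>C=C[N:6]1[N:2]=[N:4][C@@H:8](C(OC)OC)[C@@H:3]1C`: N6-C3 and N4-C8. Nothing is cut outright as drawn, but N6-N2 drops to a single bond and C3-C8 drops to a single bond. Now read the partners as a synthetic chemist reads them. N6 carries a vinyl group, and that group comes through untouched in the drawn product. On the alkene, C3 carries a methyl group and C8 carries a carbon with two methoxy groups. So N6 ends up bonded to the methyl-bearing carbon, N4 ends up bonded to the carbon next to the two methoxy groups, and the product holds a ring of five atoms: N6, N2, N4, C8 and C3.

The step drawn here, read from left to right, is a 1,3-dipolar cycloaddition of an azide to an alkene.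

Before planning around a step like this, I have plain questions. How high is the barrier? How far does that number differ from level to level when the structures stay put? And what happens to the reaction energy across the same levels?

The saddle point, where the reacting atoms form a ring of five atoms, and the minima on both sides were optimised at B3LYP-D3(BJ)/def2-SVP. Every other level is a single point on those geometries. Here the level is B3LYP-D3(BJ)/def2-SVP in the gas phase, energies are told in electronic energy and a barrier is measured from the separated molecules, save where something else is named.

The figure that comes with the structures themselves is a barrier of 12.5 kcal/mol in electronic energy above the separated molecules at B3LYP-D3(BJ)/def2-SVP in the gas phase. Keeping those structures, the step carries a barrier of 19.3 kcal/mol in electronic energy above the separated molecules at B3LYP/6-31G(d)//B3LYP-D3(BJ)/def2-SVP in the gas phase. Next in line stands a barrier of 16.5 kcal/mol in electronic energy above the separated molecules at B3LYP-D3(BJ)/def2-TZVP//B3LYP-D3(BJ)/def2-SVP in the gas phase. The calculation then has a barrier of 16.7 kcal/mol in electronic energy above the separated molecules at M06-2X/6-31G(d)//B3LYP-D3(BJ)/def2-SVP in the gas phase. The step also carries a barrier of 16.1 kcal/mol in electronic energy above the separated molecules at PBE0-D3(BJ)/def2-TZVP//B3LYP-D3(BJ)/def2-SVP in the gas phase. Closing the series is a barrier of 18.9 kcal/mol in electronic energy above the separated molecules at ωB97M-V/def2-TZVP//B3LYP-D3(BJ)/def2-SVP in the gas phase.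

Now the other end of the path. What does the ring product come to against the two separated starting molecules? Again the figure from the structures' own level opens the series, with a reaction energy that comes to -33.2 kcal/mol in electronic energy between the separate, relaxed molecules of the two sides at B3LYP-D3(BJ)/def2-SVP in the gas phase. Next stands a reaction energy that comes to -26.6 kcal/mol in electronic energy between the separate, relaxed molecules of the two sides at B3LYP/6-31G(d)//B3LYP-D3(BJ)/def2-SVP in the gas phase. The series continues with a reaction energy that comes to -26.2 kcal/mol in electronic energy between the separate, relaxed molecules of the two sides at B3LYP-D3(BJ)/def2-TZVP//B3LYP-D3(BJ)/def2-SVP in the gas phase. Then comes a reaction energy that comes to -39.1 kcal/mol in electronic energy between the separate, relaxed molecules of the two sides at M06-2X/6-31G(d)//B3LYP-D3(BJ)/def2-SVP in the gas phase. The step also shows a reaction energy that comes to -35.3 kcal/mol in electronic energy between the separate, relaxed molecules of the two sides at PBE0-D3(BJ)/def2-TZVP//B3LYP-D3(BJ)/def2-SVP in the gas phase. The series closes on a reaction energy that comes to -35.3 kcal/mol in electronic energy between the separate, relaxed molecules of the two sides at ωB97M-V/def2-TZVP//B3LYP-D3(BJ)/def2-SVP in the gas phase.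

That leaves the practical question for anyone quoting a barrier from a paper: how far does each figure stand from the one at the level of the geometry? Take the levels in the same order as before.

With B3LYP-D3(BJ)/def2-SVP as the reference, B3LYP/6-31G(d)//B3LYP-D3(BJ)/def2-SVP gives a barrier, counted from the separated molecules, that is 6.8 kcal/mol higher, in electronic energy in the gas phase. Next, with B3LYP-D3(BJ)/def2-SVP as the reference, B3LYP-D3(BJ)/def2-TZVP//B3LYP-D3(BJ)/def2-SVP gives a barrier, counted from the separated molecules, that is 4.0 kcal/mol higher, in electronic energy in the gas phase. For the third, with B3LYP-D3(BJ)/def2-SVP as the reference, M06-2X/6-31G(d)//B3LYP-D3(BJ)/def2-SVP gives a barrier, counted from the separated molecules, that is 4.2 kcal/mol higher, in electronic energy in the gas phase. For the fourth, with B3LYP-D3(BJ)/def2-SVP as the reference, PBE0-D3(BJ)/def2-TZVP//B3LYP-D3(BJ)/def2-SVP gives a barrier, counted from the separated molecules, that is 3.6 kcal/mol higher, in electronic energy in the gas phase. And for the fifth, with B3LYP-D3(BJ)/def2-SVP as the reference, ωB97M-V/def2-TZVP//B3LYP-D3(BJ)/def2-SVP gives a barrier, counted from the separated molecules, that is 6.4 kcal/mol higher, in electronic energy in the gas phase.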